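Start where the forecaster started, with the drawn step in front of you: `COC(=O)[N-:8]/[N+:3](C)=[N:7]/C.c1coc([C:6]#[CH:4])c1>>COC(=O)[N:8]1[N:3](C)[N:7](C)[C:6](c2ccco2)=[CH:4]1`. The step drawn here, read from left to right, is a 1,3-dipolar cycloaddition of an azimine to an alkyne. Partner A is `C/[N:7]=[N+:3](\C)[N-:8]C(=O)OC`, which bears N3, N7 and N8, and partner B is `[CH:4]#[C:6]c1ccco1`, which bears C4 and C6. Read the atoms off with me. N3 is the middle nitrogen of the chain and carries a methyl group. N7 is one end of that chain and carries a methyl group too. N8 is the other end and carries the ester group. On the alkyne, C4 is the terminal carbon with its hydrogen, and C6 carries the furan ring. Two bonds form, N7-C6 and N8-C4, and in the product these five atoms close a five-membered ring.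

What did the forecaster make of this? The forecaster reasoned that N8 was the nucleophilic end of the dipole. It reasoned that C4 was the more electrophilic end of the alkyne. It expected N8-C4 to be the shorter of the two forming bonds at the saddle point and N7-C6 to trail.

How high should the climb be? The forecaster reasoned that azimines were fairly reactive dipoles and that aryl alkynes were moderate partners. It argued that the free-energy barrier should add an entropic cost to the electronic climb since two molecules had to come together.

And the look of the transition state? The forecaster pictured forming bonds still long and an alkyne only partly bent. It concluded that the transition state would be central.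

Now to the calculation, beginning with the distances. At the transition state the reacting atoms form a ring of five. The optimised saddle point has N8-C4 measuring 2.05 Å at the transition state. The forecast of 2.15 Å for N8-C4 came out 0.10 Å too long, which counts as a hit. Turn to the other new bond, where the calculation has N7-C6 measuring 2.28 Å. For this distance, the forecast of 2.45 Å for N7-C6 came out 0.17 Å too long. For scale, the product has N7-C6 measuring 1.44 Å at the product end of the path and N8-C4 measuring 1.41 Å.

How far have the bonds come at the saddle point? By bond order is meant the Wiberg bond order in the IAO basis, by charge the IAO charge, at B3LYP-D3(BJ)/def2-SVP. The two bonds in the making show an N7-C6 bond order of 0.27 at the transition state and an N8-C4 bond order of 0.37. The bonds of the starting molecules show an N7-N3 bond order of 1.39, an N3-N8 bond order of 1.21 and a C6-C4 bond order of 2.40. N7-C6 has made 26% of its change in bond order, and N8-C4 has made 34% of its change in bond order. The two forming bonds have made 30% of their change in bond order on average. Along the path the bonds change in one stage. The calculation assigns a synchronicity of 0.87 at the transition state. On the look of the transition state, the blind forecast that the transition state would be central does not hold: this is an early transition state.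

Next come the energies. Barriers are counted from the separated molecules; unless something else is named they are given in free energy (low modes after Grimme, 1 M), in the gas phase, at ωB97M-V/def2-TZVP//B3LYP-D3(BJ)/def2-SVP. What does it cost to bring each partner into the saddle-point shape? The electronic distortion energy of partner A at B3LYP-D3(BJ)/def2-SVP in the gas phase, 10.7 kcal/mol, and that of partner B, 9.8 kcal/mol, are about the same. And what happens when the two distorted partners meet? The 10.7 kcal/mol of electronic energy to distort partner A, the 9.8 kcal/mol of electronic energy to distort partner B and the electronic interaction energy of -16.0 kcal/mol between them add up to the barrier of 4.5 kcal/mol in electronic energy above the separated molecules at B3LYP-D3(BJ)/def2-SVP in the gas phase. Which pair of frontier orbitals lies closer in energy? The gap from the HOMO of partner A to the LUMO of partner B at B3LYP-D3(BJ)/def2-SVP, 5.5 eV, is larger than the gap from the HOMO of partner B to the LUMO of partner A at B3LYP-D3(BJ)/def2-SVP, 4.5 eV. Across the whole step you have a reaction energy in free energy (low modes after Grimme, 1 M) between the separate, relaxed molecules of the two sides at ωB97M-V/def2-TZVP//B3LYP-D3(BJ)/def2-SVP in the gas phase that comes to -48.8 kcal/mol.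

How high, then, is the free-energy barrier itself? With the saddle point and the minima on both sides kept as optimised at B3LYP-D3(BJ)/def2-SVP, the barrier in free energy (low modes after Grimme, 1 M) above the separated molecules in the gas phase comes to 17.2 kcal/mol at B3LYP-D3(BJ)/def2-SVP, 22.5 kcal/mol at B3LYP-D3(BJ)/def2-TZVP, 20.9 kcal/mol at PBE0-D3(BJ)/def2-TZVP, 25.5 kcal/mol at ωB97X-D/def2-TZVP and 22.8 kcal/mol at ωB97M-V/def2-TZVP. The blind forecast of 26.0 kcal/mol for the barrier in free energy (low modes after Grimme, 1 M) above the separated molecules at ωB97M-V/def2-TZVP//B3LYP-D3(BJ)/def2-SVP in the gas phase came out 3.2 kcal/mol too high.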